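Read the drawings before any number: `O=[C:9]=[C:2](F)F.[CH:1]#[CH:5]>>O=[C:9]1[C:2](F)(F)[CH:5]=[CH:1]1` for the fluoro member and `CC[C:2](CC)=[C:9]=O.[CH:1]#[CH:5]>>CC[C:2]1(CC)[C:9](=O)[CH:1]=[CH:5]1` for the ethyl member. In the fluoro member two fluorines sit on C2, and in the ethyl member two ethyl groups sit there. Nothing else differs. C2 is the terminal carbon of the ketene, bonded to C9, which carries the oxygen. The varied groups stand directly on a reacting atom. In both members C2-C5 and C9-C1 form, C2-C9 drops to a single bond, and C1-C5 drops to a double bond.

What has to be known, then, is what these groups do to the barrier. The forecaster reasoned that the barrier would hang mostly on how electrophilic C9 would be and on what the groups on C2 would do as the ring closes. It thought the two ethyl groups would push electron density into the cumulene, make C9 a poorer electrophile and get in the way at C2. It reasoned that the two fluorines would withdraw electron density and make C9 markedly more electrophilic. Fluorine should also sit more comfortably on a saturated carbon than on a cumulene, and that change at C2 should pull the transition state down. The forecaster concluded that the fluoro member should have the lower barrier, and that the margin should be clear.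

Unless something else is named, an energy here is an electronic energy at ωB97M-V/def2-TZVP on geometries from B3LYP-D3(BJ)/def2-SVP in the gas phase, and a barrier is counted from the separated molecules. Now the two barriers. The blind forecast that the fluoro member would have the lower barrier holds: the barrier in electronic energy above the separated molecules at ωB97M-V/def2-TZVP//B3LYP-D3(BJ)/def2-SVP in the gas phase for the ethyl member, 32.9 kcal/mol, is higher than that for the fluoro member, 11.1 kcal/mol. The blind forecast of 6.0 kcal/mol for the gap by which the fluoro member would lie below the other, both barriers taken in electronic energy above the separated molecules at ωB97M-V/def2-TZVP//B3LYP-D3(BJ)/def2-SVP in the gas phase, came out 15.8 kcal/mol too small. Read from the fluoro member to the ethyl member, the barrier in electronic energy above the separated molecules at ωB97M-V/def2-TZVP//B3LYP-D3(BJ)/def2-SVP in the gas phase of the ethyl member lies 21.8 kcal/mol above that of the fluoro member.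

What does the change do at the transition state? Start at C2, where the groups sit and where C2-C5 closes. C2-C5 at the transition state of the ethyl member, 2.83 Å, is longer than that bond at the transition state of the fluoro member, 2.75 Å. And the other new bond, at C9? C9-C1 at the transition state of the ethyl member, 1.68 Å, is shorter than that bond at the transition state of the fluoro member, 1.95 Å.

Distances are one measure, bond orders another. The bond orders are of Wiberg's kind, in the IAO basis, at B3LYP-D3(BJ)/def2-SVP. How far has each transition state come as a whole? The mean share of their change in bond order that the two forming bonds have made at the transition state of the ethyl member, 42%, is larger than that at the transition state of the fluoro member, 23%. The transition state of the fluoro member is early, and the transition state of the ethyl member is central. Inside each one, which bond is further along? At the transition state of the fluoro member, C2-C5 is less advanced than C9-C1, and at the transition state of the ethyl member, C9-C1 is further along than C2-C5. How evenly do the two bonds change? The synchronicity at the transition state of the fluoro member, 0.49, and that at the transition state of the ethyl member, 0.54, are about the same.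

Where does each step end? The reaction energy in electronic energy between the separate, relaxed molecules of the two sides at ωB97M-V/def2-TZVP//B3LYP-D3(BJ)/def2-SVP in the gas phase for the ethyl member, -43.7 kcal/mol, is higher than that for the fluoro member, -72.0 kcal/mol.

Does the barrier go along with the C9-C1 distance at the transition state? In this pair the lower barrier in electronic energy above the separated molecules at ωB97M-V/def2-TZVP//B3LYP-D3(BJ)/def2-SVP in the gas phase goes with the longer C9-C1 distance at the transition state.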